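Where between reactants and products does the saddle point of this step lie? The step as drawn is `O=[N+]([O-])[c:7]1nc[cH:3][n:1][n:8]1.C[Si](C)(C)C[C:4]#[CH:6]>>C[Si](C)(C)C[c:4]1[cH:3]cn[c:7]([N+](=O)[O-])[cH:6]1.[N:1]#[N:8]`. The step drawn here, read from left to right, is a Diels-Alder reaction of a triazine or pyridazine with an alkyne in which dinitrogen leaves in the same kinetic step. From the saddle point the path followed at this level leads down to the aromatic ring and dinitrogen and passes the bicyclic adduct's geometry without stopping at a minimum. Partner A is `O=[N+]([O-])[c:7]1nc[cH:3][n:1][n:8]1`, which bears N1, C3, C7 and N8, and partner B is `[CH:6]#[C:4]C[Si](C)(C)C`, which bears C4 and C6.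

Start from the drawing. Partner A is a six-membered ring holding three nitrogen atoms, with N1 and N8 adjacent and a nitro group on C7. Partner B is a terminal alkyne: C6 carries hydrogen, and C4 carries the methylene group that leads to the trimethylsilyl group. Two bonds form, C7-C6 and C3-C4. Two break, C7-N8 and N1-C3, and N1 and N8 leave as dinitrogen. The ring of the product is six-membered too, with C6 and C4 in the places of N1 and N8.

Three questions stand open. How long are these four bonds at the saddle point? Do the ring bonds open alongside the new ones, or do they wait? Which partner gives up electrons, and what does each pay to be bent into shape?

The optimised structure has 2.11 Å for C7-C6 and 2.27 Å for C3-C4 and 1.38 Å for C7-N8 and 1.37 Å for N1-C3 at the transition state. The two ring bonds begin with C7-N8 measuring 1.32 Å at the reactant end of the path and N1-C3 measuring 1.33 Å. The new bonds finish with C7-C6 measuring 1.39 Å at the product end of the path and C3-C4 measuring 1.41 Å. Bond orders give a common scale, and by bond order is meant the Wiberg bond order in the IAO basis, by charge the IAO charge, at B3LYP-D3(BJ)/def2-SVP. On that scale, C7-C6 stands at 25% of its change in bond order at the transition state, and C3-C4 stands at 21% of its change in bond order. On the ring side, C7-N8 stands at 16% of its change in bond order, and N1-C3 stands at 14% of its change in bond order. The four forming and breaking bonds have made 19% of their change in bond order on average, and the transition state is early.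

Over the whole route, the path runs in two stages through a single transition state, with no minimum between them. As for the sequence, along the path C7-N8 lags behind C3-C4, and along the path C7-N8 and N1-C3 change together.

On the matter of electrons, partner B has given up 0.13 e of charge at the transition state, and partner A has taken up 0.13 e of charge at the transition state. Among the frontier orbitals, the gap from the HOMO of partner B to the LUMO of partner A at B3LYP-D3(BJ)/def2-SVP, 3.6 eV, is smaller than the gap from the HOMO of partner A to the LUMO of partner B at B3LYP-D3(BJ)/def2-SVP, 8.6 eV.

Only now does the height of the step come in. Unless the sentence names something else, read every energy as electronic energy at ωB97M-V/def2-TZVP on geometries from B3LYP-D3(BJ)/def2-SVP in the gas phase and every barrier as measured from the separated molecules. The calculation gives a barrier of 19.1 kcal/mol above the separated molecules, in electronic energy at ωB97M-V/def2-TZVP//B3LYP-D3(BJ)/def2-SVP in the gas phase. Bending each partner into its saddle-point shape has a price, and the electronic distortion energy of partner A at B3LYP-D3(BJ)/def2-SVP in the gas phase, 23.0 kcal/mol, is larger than that of partner B, 12.4 kcal/mol. The 23.0 kcal/mol of electronic energy to distort partner A, the 12.4 kcal/mol of electronic energy to distort partner B and the electronic interaction energy of -21.8 kcal/mol between them add up to the barrier of 13.6 kcal/mol in electronic energy above the separated molecules at B3LYP-D3(BJ)/def2-SVP in the gas phase.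

Where does the step end? The calculation closes it with a reaction energy that comes to -109.0 kcal/mol between the separate, relaxed molecules of the two sides, in electronic energy at ωB97M-V/def2-TZVP//B3LYP-D3(BJ)/def2-SVP in the gas phase.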